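`COC(=O)[C:4]1=[C:6](C(F)(F)F)[N:5](C)[C:8](=[O:1])[C:3]1=O>>COC(=O)[C:4](/[C:6](C(F)(F)F)=[N:5]/C)=[C:3]=O.[C-:8]#[O+:1]`

`COC(=O)[C:4]1=[C:6](c2ccccc2Cl)[N:5](C)[C:8](=[O:1])[C:3]1=[O:10]>>COC(=O)[C:4](/[C:6](c1ccccc1Cl)=[N:5]/C)=[C:3]=[O:10].[C-:8]#[O+:1]`

The two reactions drawn here belong to one class: read from left to right, each is a loss of carbon monoxide from a pyrrole-2,3-dione to an imidoylketene.

The two reactants differ at one position: the trifluoromethyl member has a trifluoromethyl group on C6, the 2-chlorophenyl member has a 2-chlorophenyl group there, and their remaining atoms are alike. Each reactant is built on a five-membered ring of one nitrogen and four carbons. Within this ring, C3 and C8 are adjacent carbonyl carbons, with O1 on C8. N5 joins C8 to C6, C6 is double-bonded to C4, and C4 is bonded to C3, which closes the ring. N5 also carries a methyl group, and C4 carries a methyl ester group. In both members two bonds break, N5-C8 and C8-C3, and no bond forms between separate atoms. The ring opens, and C8 departs with O1 as carbon monoxide. N5-C6 rises to a double bond, C4-C6 drops to a single bond, C3-C4 rises to a double bond, and C8-O1 rises to a triple bond. The open-chain product therefore has a ketene unit running from C4 through C3 to the oxygen on C3, and an imine unit at C6 and N5. The varied group sits on C6, which is neither end of a breaking bond. C6 is directly bonded to N5, the atom that loses its bond to C8, and the group stays on C6 in the open-chain product.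

All barriers here come from one level, B3LYP-D3(BJ)/def2-SVP, in the gas phase; the two barriers have the same kind of zero: the reactant at its lowest located minimum; no structure is optimised anew for the other kind of energy: geometries and harmonic frequencies are those of B3LYP-D3(BJ)/def2-SVP; a gap is called only where it is larger than 1.0 kcal/mol; 298.15 K and 1 atm, ideal gas, are the conditions of the free energies.

The trifluoromethyl member's barrier stands at 43.3 kcal/mol and the 2-chlorophenyl member's at 45.7 kcal/mol in electronic energy; between the two lies a gap of 2.4 kcal/mol, the trifluoromethyl member being the lower.

In free energy the calculation gives 39.3 kcal/mol for the trifluoromethyl member and 41.1 kcal/mol for the 2-chlorophenyl member: the two lie 1.8 kcal/mol apart, and the trifluoromethyl member has the lower barrier.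

The trifluoromethyl member's barrier moves by -4.0 kcal/mol from electronic energy to free energy, the 2-chlorophenyl member's by -4.6 kcal/mol; with its sign, as the 2-chlorophenyl member's barrier less the trifluoromethyl member's, the gap reads +2.4 kcal/mol and then +1.8 kcal/mol: a move of 0.6 kcal/mol.

Over 202 counted pairs, made of 139 reactions of this class, by size, the median move is 4.6 kcal/mol for a barrier and 0.3 kcal/mol for a gap, and eight gaps of ten move by 0.8 kcal/mol or less; among the 139 pairs with a called gap in electronic energy the order is the same in free energy for 133, the other way round for none and too close to call for 6; this pair is among those counted.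

Should a further pair of this class come up, carry the gap over from electronic energy to free energy unchanged and allow 0.8 kcal/mol, which covers eight cases of ten; a single barrier is another matter: its median move, 4.6 kcal/mol, is at least twice the gap's, 0.3 kcal/mol; what is counted is what the change of the kind of energy does to a pair's gap, not the error of the harmonic treatment.

Here the gap moves by 0.6 kcal/mol, which is within the allowance of 0.8 kcal/mol; the order of the two holds, with the trifluoromethyl member the lower in electronic energy as in free energy.

How often such an estimate holds was counted on some computed cases of the class; for further cases it may hold less often.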